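`[H]/N=[C:8]1\[C-:3](C)[CH2:2][N+:7]1(C)C`

Two methyl groups sit on the positively charged nitrogen N7 and one methyl group on the negatively charged carbon C3 in the reaction `[H]/N=[C:8]1\[C-:3](C)[CH2:2][N+:7]1(C)C>>[H]/N=[C:8](\[C:3](C)=[CH2:2])[N:7](C)C`. A carbon-nitrogen bond breaks and a carbon-carbon single bond becomes a double bond: this step and the other members of its class, steps that start from one molecule, taken from a public data set and computed anew, share this pattern of bonds. Membership goes by the changing bonds and by which of them share an atom, not by what else the molecule bears; the largest member has 10 non-hydrogen atoms. The reactant holds these two atoms in a four-membered ring with C2 and C8, in the order N7, C2, C3, C8. Each of the four ring atoms except C8 takes part in the drawn bond changes. C2 is a methylene carbon flanked by the two charged atoms. C8 carries no hydrogen; outside the ring it is doubly bonded to a nitrogen that bears one hydrogen. N7 has four bonds to carbon and C3 has three. In the step, N7-C2 breaks, and this opens the ring. C3-C2 rises to a double bond. The product has no ring and no formal charge. New in it is a terminal methylene group, C2, doubly bonded to C3, which now bears that group, its methyl group and C8. N7 is now a neutral dimethylamino nitrogen with three bonds to carbon, and C8 holds it beside C3 and the doubly bonded nitrogen. Counted from the minimum at the reactant end of the path: electronic energies, gas phase, geometries from B3LYP-D3(BJ)/def2-SVP throughout. At B3LYP-D3(BJ)/def2-SVP this step's barrier is 15.3 kcal/mol, at ωB97M-V/def2-TZVP 18.7 kcal/mol: a move by +3.4 kcal/mol. That move has a median of +2.2 kcal/mol in its class (87 steps computed alike) and runs from +0.6 kcal/mol to +4.3 kcal/mol in eight of ten: this step lies inside that span. The barrier at ωB97M-V/def2-TZVP of a next step computed alike is estimated by its barrier at B3LYP-D3(BJ)/def2-SVP with the class's median added, give or take 2.1 kcal/mol: the sum lay that near in eight of ten or more of the steps counted. This step's own barriers, 15.3 kcal/mol at B3LYP-D3(BJ)/def2-SVP and 18.7 kcal/mol at ωB97M-V/def2-TZVP, differ by 3.4 kcal/mol; once the median is added the distance is 1.2 kcal/mol (the sum: 17.5 kcal/mol): within the allowance. This step is one of the 87 steps counted.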